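Question: for the rearrangement `C[C:6]1(/[CH:1]=[N:8]/N)C[C:9]1=O>>C[C:6]1=[CH:1][N:8](N)[C:9](=O)C1`, how high is the barrier, and how much does that number move when the level of theory is changed?

Answer. Two bonds are made and broken outright. N8-C9 forms, and C9-C6 breaks. In the reactant `C[C:6]1(/[CH:1]=[N:8]/N)C[C:9]1=O`, C6 and C9 are two of the three atoms of a small carbon ring; C9 is the carbonyl carbon, and C6 carries a methyl group and the side chain that begins at C1. C1 is doubly bonded to N8, and N8 carries an amino group. When C9 leaves C6 and attaches to N8, the chain C6, C1, N8 and the freed C9, with the methylene carbon, make up the five-membered ring of the product `C[C:6]1=[CH:1][N:8](N)[C:9](=O)C1`. The drawn structures show the rest of the bookkeeping. C6-C1 rises to a double bond. N8-C1 drops to a single bond. At the saddle point the reacting atoms C6, C1, N8 and C9 form a ring of four atoms.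

What does it cost to reach that saddle point, and what does the step give back? A convention comes before any number: unless something else is named, an energy here is an electronic energy at B3LYP-D3(BJ)/def2-SVP in the gas phase, and a barrier is counted from the minimum at the reactant end of the path. The saddle point and the minima on both sides were optimised at B3LYP-D3(BJ)/def2-SVP, and every other level is a single point on those geometries. For the climb the calculation gives a barrier of 24.6 kcal/mol in electronic energy above the minimum at the reactant end of the path at B3LYP-D3(BJ)/def2-SVP in the gas phase. For the whole step it gives a -46.9 kcal/mol reaction energy in electronic energy between the minima at the two ends of the path at B3LYP-D3(BJ)/def2-SVP in the gas phase.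

What happens to these two numbers at the level whose name lacks the dispersion term? The calculation then gives a barrier of 25.1 kcal/mol in electronic energy above the minimum at the reactant end of the path at B3LYP/def2-SVP//B3LYP-D3(BJ)/def2-SVP in the gas phase. As for the shift, set against B3LYP-D3(BJ)/def2-SVP, B3LYP/def2-SVP//B3LYP-D3(BJ)/def2-SVP moves the barrier, counted from the minimum at the reactant end of the path, by 0.5 kcal/mol, which counts as about the same, both in electronic energy in the gas phase. The step as a whole comes out with a -46.2 kcal/mol reaction energy in electronic energy between the minima at the two ends of the path at B3LYP/def2-SVP//B3LYP-D3(BJ)/def2-SVP in the gas phase.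

And at the third level, which differs in both parts of its name? Here the calculation gives a barrier of 25.6 kcal/mol in electronic energy above the minimum at the reactant end of the path at ωB97M-V/def2-TZVP//B3LYP-D3(BJ)/def2-SVP in the gas phase. The step as a whole comes out with a -46.7 kcal/mol reaction energy in electronic energy between the minima at the two ends of the path at ωB97M-V/def2-TZVP//B3LYP-D3(BJ)/def2-SVP in the gas phase. As for the shift of the barrier, set against B3LYP-D3(BJ)/def2-SVP, ωB97M-V/def2-TZVP//B3LYP-D3(BJ)/def2-SVP moves the barrier, counted from the minimum at the reactant end of the path, by 1.0 kcal/mol, which counts as about the same, both in electronic energy in the gas phase.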